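`[H]/N=C(\C)[C:1](=O)[C:7](=[O:3])[NH:2]O`

Two adjacent carbonyl carbons, C1 and C7, stand at the centre of the step `[H]/N=C(\C)[C:1](=O)[C:7](=[O:3])[NH:2]O>>[O+:3]#[C-:7].[H]/N=C(\C)[C:1](=O)[NH:2]O`. By its class are meant the steps of two public data sets, computed anew, that share its pattern of bonds formed, broken and changed in order between the same elements. The reactant `[H]/N=C(\C)[C:1](=O)[C:7](=[O:3])[NH:2]O` is an open chain with no ring and no formal charge. C1 carries a ketone oxygen, which bears no label, and is bonded on one side to an imine carbon; that carbon holds a methyl group and a double bond to a nitrogen that bears hydrogen. On its other side C1 is bonded to C7. The chain ends in a hydroxamic acid group: C7 with O3 on it by a double bond, then N2 with one hydrogen and a hydroxyl group. Of the labelled atoms, C7 is the one bonded to both C1 and N2, and each of these two bonds is lost in this step: C7-C1 breaks and N2-C7 breaks. One bond forms, N2-C1, between two atoms that are joined through C7 in the reactant. At the saddle point C1, C7 and N2 form a ring of three atoms, and C7-O3 stands outside that ring. The imine group, the methyl group, the ketone oxygen and the hydrogen and hydroxyl group on N2 keep their bonds as drawn on both sides of the arrow. The step gives two molecules. One is carbon monoxide `[C-:7]#[O+:3]`: C7 now bears O3 alone, by a triple bond, with a formal negative charge on C7 and a formal positive charge on O3. The other is `[H]/N=C(\C)[C:1](=O)[NH:2]O`, in which C1 is the carbonyl carbon of the hydroxamic acid group, with the imine carbon and N2 as its neighbours. The geometries come from B3LYP-D3(BJ)/def2-SVP; the barriers, electronic energies in the gas phase, count from the minimum at the reactant end of the path. 59.9 kcal/mol at M06-2X/def2-TZVP, 59.6 kcal/mol at ωB97M-V/def2-TZVP: this step's barrier moves by -0.3 kcal/mol between the two. Over 58 steps of the class, computed alike, that change has a median of +0.1 kcal/mol; its middle eight tenths run from -0.9 kcal/mol to +0.8 kcal/mol: this step lies inside that span. A small median move, +0.1 kcal/mol: what counts on a next step of this class computed alike is the allowance, 1.0 kcal/mol around the barrier at M06-2X/def2-TZVP with the median added: it held in eight of ten or more of these steps. For this step too the sum came within the allowance: 60.0 kcal/mol, 0.4 kcal/mol from its barrier at ωB97M-V/def2-TZVP; without the median added the miss is 0.3 kcal/mol; this step is one of the 58 steps counted.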